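`CC/[CH:6]=[CH:9]/[O:8][CH2:5]/[CH:7]=[CH:3]\C>>CC[C@@H:6]([C@@H:3](C)[CH:7]=[CH2:5])[CH:9]=[O:8]`

`C[Si](C)(C)/[CH:6]=[CH:9]/[O:8][CH2:5]/[CH:7]=[CH:3]\C>>C[Si](C)(C)[C@@H:6]([C@@H:3](C)[CH:7]=[CH2:5])[CH:9]=[O:8]`

Taken from left to right as drawn, the one reaction is a Claisen-type [3,3]-sigmatropic rearrangement of an allyl vinyl or allyl aryl ether, sulfide or amine and so is the other.

The ethyl member and the trimethylsilyl member share one chain of reacting atoms, C3, C7, C5, O8, C9, C6, and in both a methyl group stands on C3. On the left-hand side of each stands an open-chain ether: O8 links the methylene carbon C5 to C9, C5 is bonded to C7, C7 carries a double bond to C3, and C9 carries a double bond to C6. On the right-hand side of each stands an open-chain aldehyde that ends in a vinyl group. C6-C3 is a new bond, and O8-C5 breaks. C9-O8 rises to a double bond, the carbonyl group of the aldehyde. C5-C7 rises to a double bond at the end of the chain. C6-C9 drops to a single bond, and C7-C3 drops to a single bond. The one group that is changed is the group on C6: an ethyl group in the ethyl member, bound through carbon, and a trimethylsilyl group in the trimethylsilyl member, bound through silicon. On each side it sits on C6 itself, an atom whose bonds change, and on the right-hand side that atom is bonded to C3 and C9.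

Reaction energies are ranked with their signs, the more negative being the lower, and not ranked at 1.0 kcal/mol or less apart; gas phase and electronic energy are common to the four reaction energies; at neither level is a structure relaxed again: reactants and products stand as optimised at B3LYP-D3(BJ)/def2-SVP; for both members the reaction energy is taken between the reactant and the product, each at its lowest located minimum, right-hand side less left-hand side.

The ethyl member has a reaction energy of -10.8 kcal/mol at B3LYP/def2-SVP, the trimethylsilyl member one of -8.9 kcal/mol, so that the ethyl member lies 1.9 kcal/mol lower.

The ethyl member's reaction energy at B3LYP-D3(BJ)/def2-SVP amounts to -14.9 kcal/mol, the trimethylsilyl member's to -15.3 kcal/mol: a difference of 0.4 kcal/mol, too close to call.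

The difference, the trimethylsilyl member's reaction energy less the ethyl member's, is itself a reaction energy: that of a formal exchange, the trimethylsilyl member's reaction run forwards and the ethyl member's run backwards.

The step from B3LYP/def2-SVP to B3LYP-D3(BJ)/def2-SVP changes the reaction energy of the ethyl member by -4.1 kcal/mol and that of the trimethylsilyl member by -6.4 kcal/mol; the difference was +1.9 kcal/mol and becomes -0.4 kcal/mol: a change of 2.3 kcal/mol.

From 1,517 reactions of this class 1,479 pairs were formed and counted: by size, reaction energies shift by 1.5 kcal/mol in the median and differences change by 0.7 kcal/mol; eight in ten differences change by no more than 1.5 kcal/mol; 1,088 pairs can be ranked at B3LYP/def2-SVP, and at B3LYP-D3(BJ)/def2-SVP the ranking is unchanged in 931, reversed in 5 and lost, as too close, in 152; this pair was itself counted.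

In the case of one more pair from this class, the difference at B3LYP-D3(BJ)/def2-SVP can be put equal to the one at B3LYP/def2-SVP, a rule that is off by 1.5 kcal/mol or less eight times out of ten; in 931 of the 1,088 ranked pairs the lower member stays the same; for a single reaction energy the median shift is 1.5 kcal/mol, two times the difference's 0.7 kcal/mol or more; the accuracy of either level is not what these counts test.

For this pair the rule is off by 2.3 kcal/mol, a miss outside the 1.5 kcal/mol that covers eight pairs in ten; the ethyl member lies lower at B3LYP/def2-SVP, while at B3LYP-D3(BJ)/def2-SVP no lower member can be named.

How often such an estimate holds was counted on some computed cases of the class; for further cases it may hold less often.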